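`C[N:5]=[N+:9]=[N-:3].COC[C:7]#[N:6]`

Start with the bonds you have to make: N5-C7 and N3-N6, two new bonds between the partners in `C[N:5]=[N+:9]=[N-:3].COC[C:7]#[N:6]>>COC[c:7]1[n:5](C)[n:9][n:3][n:6]1`. What about bonds you have to break? As drawn, none comes apart outright: C7 stays joined to N6, and the chain of N5, N9 and N3 stays connected. Take the partners one at a time. In `C[N:5]=[N+:9]=[N-:3]` you have a methyl group on N5, and N5 is linked through the middle atom N9 to the terminal atom N3. N9 carries the formal positive charge and N3 the formal negative charge. In `COC[C:7]#[N:6]` you have the cyano group, with C7 triply bonded to N6, and C7 also carries a methylene that leads on to a methoxy group. Now read the labels across the two partners: N5 bonds to C7 and N3 bonds to N6, so a ring closes.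

Count the atoms for yourself: the drawn product `COC[c:7]1[n:6][n:3][n:9][n:5]1C` holds a ring of five atoms. Follow the labels round it: C7, N5, N9, N3, N6, and back to C7. You see that C7 has N5 and N6 as its ring neighbours and keeps its methylene, while N5 has C7 and N9 as its ring neighbours and keeps its methyl group. As drawn, from left to right, this step is a 1,3-dipolar cycloaddition of an organic azide to a cyano group.

Two conventions now, for the walk along the path. Note that unless something else is named, barriers are counted from the complex of the two partners and given in electronic energy, in the gas phase, at B3LYP-D3(BJ)/def2-SVP. Note too that the bond orders are of Wiberg's kind, in the IAO basis. Along the path the bonds change in one stage.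

Look at the pairs N5 with C7 and N3 with N6. In the calculation, the point at 2% of the stretch of the path in which the bonds change has an electronic energy at B3LYP-D3(BJ)/def2-SVP in the gas phase of 11.2 kcal/mol above the complex of the two partners, with 2.34 Å for N5-C7 (bond order 0.09), 2.54 Å for N3-N6 (0.05).

How high is the climb? The calculation gives a 22.4 kcal/mol barrier at B3LYP-D3(BJ)/def2-SVP in the gas phase, in electronic energy, above the complex of the two partners. Beside it stands a 26.5 kcal/mol barrier at ωB97M-V/def2-TZVP//B3LYP-D3(BJ)/def2-SVP in the gas phase, in electronic energy, above the complex of the two partners.

Where does the transition state lie? At the transition state the two forming bonds stand, on average, at 29% of their change in bond order; under 40% counts as early and over 60% as late, so it is early; the per cent of the stretch measures something else, the place on the way.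

Back to N5 and C7, and to N3 and N6, the two pairs you have been watching. As computed, the point at 41% of the stretch of the path in which the bonds change has an electronic energy at B3LYP-D3(BJ)/def2-SVP in the gas phase of 22.4 kcal/mol above the complex of the two partners, with 1.92 Å for N5-C7 (bond order 0.41), 2.14 Å for N3-N6 (0.34). At 41% of that stretch the path is not yet at its end: the energy there lies 52.3 kcal/mol above the minimum at the product end of the path. The step has a -29.9 kcal/mol reaction energy at B3LYP-D3(BJ)/def2-SVP in the gas phase, in electronic energy, between the minima at the two ends of the path.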